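`C[S@+:2]([CH2-:6])[CH2:5][CH:3](CC#N)CC#N`

Which bonds change in this step, how high is its barrier in two kinds of calculation, and what carries over to a next step of its class? S2 bears a formal positive charge and three carbon groups: a methyl group, the methylene C6 with its formal negative charge, and the methylene C5. C5 is bonded to C3, a carbon that carries H3 and two cyanomethyl groups. The step as drawn is `C[S@+:2]([CH2-:6])[CH2:5][CH:3](CC#N)CC#N>>C[S:2][CH3:6].N#CC[C:3](CC#N)=[CH2:5]`. As drawn, from left to right, this step is an alpha',beta elimination of a free sulfonium ylide over five centres, the ylide carbon taking the beta hydrogen, giving an alkene and a sulfide. The H3-C3 bond breaks and the new H3-C6 bond forms. The C5-S2 bond breaks, and C3-C5 rises to a double bond. At the saddle point the reacting atoms H3, C6, S2, C5 and C3 form a ring of five atoms. In the sulfide, S2 bears two methyl groups and no formal charge, C6 being one of these methyl groups with H3 as its new hydrogen. In the alkene, C3 bears the two cyanomethyl groups and the double bond to C5, a terminal methylene. Electronic energies in the gas phase, barriers from the reactant at its lowest located minimum; both levels on geometries from B3LYP-D3(BJ)/def2-SVP. At B3LYP-D3(BJ)/def2-SVP this step's barrier is 6.1 kcal/mol, at B3LYP-D3(BJ)/def2-TZVP 10.7 kcal/mol: a move by +4.6 kcal/mol. Eight of ten of the 62 steps of its class computed alike show a move between +3.1 kcal/mol and +4.0 kcal/mol, with a median of +3.5 kcal/mol: this step lies over the upper end of that span. What carries over to a next step computed alike is the barrier at B3LYP-D3(BJ)/def2-SVP plus the class's median, with an allowance of 0.5 kcal/mol, as an estimate of the barrier at B3LYP-D3(BJ)/def2-TZVP: it held in eight of ten or more of these steps. This step's own two misses: 4.6 kcal/mol with nothing added, 1.1 kcal/mol with the median added (9.6 kcal/mol against 10.7 kcal/mol); the second is outside the allowance. The 62 steps counted include this step.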